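Which bonds have to be made and broken, atom label by atom label, in `COC(=O)[c:5]1[cH:1][cH:3]oc(=O)[cH:8]1.CO[C:2]#[CH:7]>>COC(=O)[C:5]1=[CH:1][C@H:3]2OC(=O)[C@@H:8]1[CH:7]=[C:2]2OC`? As drawn, from left to right, this step is a Diels-Alder reaction of a 2-pyrone with an alkyne.

Two bonds form, C8-C7 and C3-C2, and each joins a ring carbon of the pyrone to a carbon of the alkyne. Does any bond break outright? None does in this step: the remaining changes are changes of bond order between atoms that stay bonded. Write the pyrone with its double bonds at C8-C5 and C1-C3. Then C8-C5 drops to a single bond, C1-C3 drops to a single bond, and C5-C1 rises to a double bond. In the alkyne, C7-C2 goes from a triple bond to a double bond.

What do you find on these atoms? The pyrone is a six-membered ring of five carbons and one oxygen, with a carbonyl group on the carbon next to that oxygen. C3 carries a hydrogen and is bonded to the ring oxygen. C8 also carries a hydrogen, and its neighbour on one side is the carbonyl carbon of the ring. Its neighbour on the other side is C5, which bears the methyl ester group. C1, between C5 and C3, carries a hydrogen. The alkyne is a terminal one: C7 carries a hydrogen and C2 bears a methoxy group. Which end goes where? The methoxy-bearing C2 joins C3, the carbon beside the ring oxygen, and the hydrogen-bearing C7 joins C8, the carbon beside the ring carbonyl.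

And what does the product look like? It is a bicyclic lactone with C3 and C8 as its two bridgeheads, each with its hydrogen. Three bridges of two atoms each link them: C1 and C5, with the methyl ester group on C5; C2 and C7, with the methoxy group on C2; and the ring oxygen with the carbonyl carbon, which stay in place as the lactone.

At B3LYP-D3(BJ)/def2-SVP in the gas phase: electronic energies, counted from the complex of the two partners; a bond's progress is the share made of its change in Wiberg bond order between the path's two ends. 24.0 kcal/mol up to the saddle point, -40.7 kcal/mol from end to end of the path. The saddle point has C8-C7 at 2.28 Å (bond order 0.30) and C3-C2 at 2.22 Å (bond order 0.29). The 234 steps of its class, computed alike, have a median of 33% for how far the two forming bonds have come at the saddle point, and eight of ten lie between 31% and 35%; here it is 31% on the mean: this step lies at the lower edge of that span, within a point of its end. Up to a reaction energy of -32.0 kcal/mol, their median, these steps make up the more downhill half, with saddle points at a median of 32%; the other half at 34%: in this class the bonds have come less far at the saddle points of the more downhill steps; this step is of the more downhill half. The 159 classes computed alike, cut in three by their median reaction energies: in the most downhill third (-108.0 kcal/mol to -34.6 kcal/mol) the classes' saddle points lie at a median of 26%, in the middle third at 39%, in the third at the uphill end (-9.5 kcal/mol to +38.3 kcal/mol) at 51%; this step's class, at -32.0 kcal/mol, is of the middle third; for related steps textbooks know this direction, the more downhill the earlier the saddle point, as the Hammond postulate. On a next step of this step's class allow for 2 points to either side of the class's median: eight of ten or more of its steps lie within that; less far the more downhill that next step is.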